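`CC(C)(C)/[CH:9]=[CH:7]\[CH2:3][N:4]=[N+:5]=[N-:6]`

What does a change of one group on C9 do to the reaction `CC(C)(C)/[CH:9]=[CH:7]\[CH2:3][N:4]=[N+:5]=[N-:6]>>CC(C)(C)[C@H:9]([CH:7]=[CH2:3])[N:6]=[N+:5]=[N-:4]`, in its tert-butyl member? The azide unit walks across the three-carbon chain: N6-C9 forms and N4-C3 breaks, C3-C7 rises to a double bond and C7-C9 drops to a single bond. N4, bonded to C3 in the reactant, ends as the free terminal nitrogen, and N6, the free terminal nitrogen of the reactant, ends bonded to C9. The second reactant, `COC(=O)c1ccc(/[CH:9]=[CH:7]\[CH2:3][N:4]=[N+:5]=[N-:6])cc1`, carries a 4-(methoxycarbonyl)phenyl group on C9 where `CC(C)(C)/[CH:9]=[CH:7]\[CH2:3][N:4]=[N+:5]=[N-:6]` carries a tert-butyl group; the azide unit and the chain from C3 to C9 are drawn alike in both. The varied group stands directly on C9, an atom that gains a bond, whereas C3, the atom that loses one, lies two bonds away along the chain. Three matters stay open. Does the barrier move, and in which direction? Does the forming bond at C9 respond, the breaking bond at C3, or both? Where does the step end in each member?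

Unless something else is named, an energy here is an electronic energy at ωB97M-V/def2-TZVP on geometries from B3LYP-D3(BJ)/def2-SVP in the gas phase, and a barrier is counted from the reactant at its lowest located minimum. On the barrier itself, going from the tert-butyl member to the 4-(methoxycarbonyl)phenyl member raises the barrier in electronic energy above the reactant at its lowest located minimum at ωB97M-V/def2-TZVP//B3LYP-D3(BJ)/def2-SVP in the gas phase by 2.0 kcal/mol, from 26.4 kcal/mol to 28.4 kcal/mol. By bond order is meant the Wiberg bond order in the IAO basis, at B3LYP-D3(BJ)/def2-SVP. The group stands on C9. How far has N6-C9 come in the two transition states? The two members are about the same in the N6-C9 distance and the share of its change in bond order that N6-C9 has made, all at the transition state. What of N4-C3, on the carbon two bonds from the change? N4-C3 at the transition state of the tert-butyl member, 2.10 Å, is shorter than that bond at the transition state of the 4-(methoxycarbonyl)phenyl member, 2.17 Å, and the share of its change in bond order that N4-C3 has made at the transition state of the 4-(methoxycarbonyl)phenyl member, 67%, is larger than that at the transition state of the tert-butyl member, 61%. Within each member, which of the two reacting bonds has come further? At the transition state of the tert-butyl member, N6-C9 is less advanced than N4-C3, and at the transition state of the 4-(methoxycarbonyl)phenyl member, N4-C3 is further along than N6-C9. Set side by side within each member, the distances give a further view: N4-C3 at the transition state of the tert-butyl member, 2.10 Å, is shorter than N6-C9, 2.15 Å, and N6-C9 at the transition state of the 4-(methoxycarbonyl)phenyl member, 2.15 Å, and N4-C3, 2.17 Å, are about the same. The transition state is central in both members. Where does the step end? The reaction energy in electronic energy between the reactant and the product, each at its lowest located minimum at ωB97M-V/def2-TZVP//B3LYP-D3(BJ)/def2-SVP in the gas phase for the 4-(methoxycarbonyl)phenyl member, 0.9 kcal/mol, is higher than that for the tert-butyl member, -4.3 kcal/mol. For the method behind the geometries, the barrier in electronic energy above the reactant at its lowest located minimum at B3LYP-D3(BJ)/def2-SVP in the gas phase for the 4-(methoxycarbonyl)phenyl member, 26.6 kcal/mol, is higher than that for the tert-butyl member, 24.3 kcal/mol. Does the barrier go along with the N4-C3 distance at the transition state in this pair? In this pair the lower barrier in electronic energy above the reactant at its lowest located minimum at ωB97M-V/def2-TZVP//B3LYP-D3(BJ)/def2-SVP in the gas phase goes with the shorter N4-C3 distance at the transition state.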